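`COc1ccc2cc(/C=N/NC(=O)c3n[n:8][n:1](-[c:2]4[cH:4]c(C(F)(F)F)nc5c(C(F)(F)F)ccc[c:6]54)[c:3]3[CH3:5])ccc2c1`
`CC(C)(C)Cn1c(=O)c2cccc[c:16]2[c:15](-[c:11]2[c:9]3cc(F)ccc3n(CC(=O)O)[c:13]2[CH3:12])[cH:14]1`

A triazole ring bonded through N1-C2 to the pyridine ring of a quinoline forms the core of `COc1ccc2cc(/C=N/NC(=O)c3n[n:8][n:1](-[c:2]4[cH:4]c(C(F)(F)F)nc5c(C(F)(F)F)ccc[c:6]54)[c:3]3[CH3:5])ccc2c1`, case A. The quinoline bears a trifluoromethyl group on each of its rings, and the triazole carries an amide arm that leads through a hydrazone to a methoxynaphthalene. An indole bonded through C11-C15 to the pyridone ring of an isoquinolone forms the core of `CC(C)(C)Cn1c(=O)c2cccc[c:16]2[c:15](-[c:11]2[c:9]3cc(F)ccc3n(CC(=O)O)[c:13]2[CH3:12])[cH:14]1`, case B. Its indole holds a fluorine on the benzene ring and an acetic acid chain on the ring nitrogen, and its isoquinolone holds a neopentyl group on the ring nitrogen. In each the step is a rotation about the bond linking two aromatic rings, by way of the flat form. Both drawings place an azole at one end of the moving bond and a fused pyridine-type ring at the other; they part at the azole end, where N1 is a nitrogen and C11 is a carbon. Behind geometries and energies stands OrbMol v2, which is a neural network potential. Each axis atom has its own ring neighbours: N1 is bonded to C3 and N8, C2 to C4 and C6, C11 to C9 and C13, and C15 to C14 and C16. Next to the axis of case A, C6 belongs to a fused ring, C4 bears a hydrogen, C3 bears a methyl group and N8 is bare. Of the four atoms beside the axis of case B, C13 bears a methyl group, C9 belongs to a fused ring, C16 belongs to a fused ring and C14 bears a hydrogen. These molecules differ in more than the groups beside the axis. In case A the triazole turns about N1-C2, and the amide arm stays on the ring carbon bonded to C3. Going through the plane brings C3 of case A past C4 and N8 past C6. The twist of one ring against the other of case A is about 60° in the first minimum, 0° in the transition state and about 60° in the second minimum. Energies are gas-phase electronic energy, counted from the starting form. The path runs over a saddle point 7.5 kcal/mol above the start for case A. Each barrier comes from one starting conformer only. Where C3 of case A passes C4, the nearest approach is H5···H4 at 2.00 Å. The end minus the start of case A is 0.0 kcal/mol, too little to call one the lower. The potential was built to copy ωB97M-V/def2-TZVPD. In case B the indole turns about C11-C15, the fluorine stays on the benzene ring that holds C9, and the neopentyl group stays on the nitrogen bonded to C14. In the flat form of case B C13 lines up with C14, and C9 with C16. The twist of one ring against the other of case B reads 16° at the saddle point, against about 65° in the first minimum and about 70° in the second minimum. This passage carries a barrier of 23.4 kcal/mol for case B. One way over the top was located for each molecule, and others may exist. On the edge where C13 of case B faces C14, the closest contact at the transition state is H12···H14 at 2.10 Å. The end minus the start of case B is 0.2 kcal/mol, too little to call one the lower. From case A to case B the barrier goes up by 15.9 kcal/mol.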